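The reaction as drawn: `C[Si](C)(C)C[CH2:8][C:4][O:3]C>>C[Si](C)(C)C/[CH:8]=[CH:4]/[O:3]C`. The step drawn here, read from left to right, is a 1,2-shift of hydrogen in a singlet carbene.

Two bonds have to change hands here: H8-C4 forms and H8-C8 breaks. The same hydrogen, H8, is bonded to C8 on the left of the arrow and to C4 on the right, and C8 and C4 are direct neighbours.

Now the reactant, atom by atom. C4 is the carbene carbon. It is drawn with just two bonds, one to C8 and one to the methoxy oxygen O3, and it carries no hydrogen. So the only substituent on C4 apart from the chain is that methoxy group, with its oxygen attached straight to the carbene carbon. C8 is a methylene carbon. It holds two hydrogens, the named H8 and one unlabelled, and its remaining bonds go to C4 and to a second methylene carbon. That second methylene carbon carries the trimethylsilyl group, so the silicon stands two bonds away from C8 and three bonds away from C4. The silicon bears three methyl groups. The molecule is an open chain with no ring and no formal charge, and no bond to silicon changes anywhere in the drawing.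

In the product, an enol ether, C8-C4 rises to a double bond. C4 now bears the former H8 and O3, and C8 keeps one hydrogen and the silyl-bearing methylene carbon. As drawn, O3 and that methylene carbon stand trans across the new double bond.

In this class one molecule passes through the saddle point; level, geometries and harmonic frequencies: B3LYP-D3(BJ)/def2-SVP, gas phase; both barriers count from the reactant at its lowest located minimum. The energy that vibrations keep at absolute zero, the zero-point energy, differs between starting point and saddle point: that difference is added. In electronic energy 19.6 kcal/mol, with zero-point energy 17.5 kcal/mol: this reaction's correction comes to -2.1 kcal/mol. Over 117 counted reactions of the class: a median of -2.0 kcal/mol, -2.6 kcal/mol to -1.6 kcal/mol for four in five. For a further reaction of the class: its electronic barrier less 2.0 kcal/mol, margin 0.6 kcal/mol: enough in at least four of five counted reactions. For this reaction the median correction gives 17.6 kcal/mol, the computed barrier 17.5 kcal/mol: a gap of 0.1 kcal/mol, inside the margin.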